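Student: How would somebody who sees only the drawn structures judge this ring fragmentation, and how high does the barrier come out?

Tutor: On seeing the structures, the forecaster thought of a ring that falls apart in one closed loop of six electrons. Let me lay out what is drawn, and then go on with that reasoning. The reactant `C[CH:7]1[CH2:4][CH:5]=[C:2]=[CH:9][CH:8]1N` is a six-membered ring. C5, C2 and C9 carry two cumulated double bonds, C8 bears the amino group, C7 bears the methyl group, and C4 is a methylene. The products are `N/[CH:8]=[CH:9]\[C:2]#[CH:5]` and `C[CH:7]=[CH2:4]`. Two ring bonds are at stake: C8-C7 breaks and C4-C5 breaks. C7-C4 rises to a double bond in the alkene that leaves, C8-C9 rises to a double bond next to the amino group, C9-C2 drops to a single bond, and C2-C5 rises to a triple bond.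

The forecaster reasoned that the two breaking bonds are not equivalent. It reasoned that the lone pair of the amino group could feed into the pi system growing at C8 and C9, so C8-C7 should stretch further. The forecaster thought that nothing on the side of C4 and C5 offers such support, so C4-C5 was expected to stay the shorter of the two. For the barrier, the forecaster argued that a plain fragmentation of this kind would be costly. It reasoned that the cumulated double bonds inside the ring destabilise the reactant, and that conjugation in the open-chain product should take the cost down further. The forecaster judged the step to be close to thermoneutral, so it expected a central transition state.

Now to the calculation, beginning with geometry. In the starting ring the optimised structure has C8-C7 measuring 1.58 Å at the reactant end of the path and C4-C5 measuring 1.53 Å. The reacting atoms form a ring of six atoms at the saddle point, which carries a single imaginary frequency of 495i cm-1. There the bond beside the amino group appears as C8-C7 measuring 2.63 Å at the transition state. On this distance, the forecast of 2.30 Å for C8-C7 came out 0.33 Å too short. The other breaking bond is found as C4-C5 measuring 1.90 Å. The forecast of 2.10 Å for C4-C5 came out 0.20 Å too long.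

Next the energy, which needs a convention: barriers are counted from the minimum at the reactant end of the path; unless something else is named they are given in electronic energy, in the gas phase, at ωB97M-V/def2-TZVP//B3LYP-D3(BJ)/def2-SVP. The climb to the saddle point is a barrier in electronic energy above the minimum at the reactant end of the path at ωB97M-V/def2-TZVP//B3LYP-D3(BJ)/def2-SVP in the gas phase that comes to 43.1 kcal/mol. Concerning that height, the blind forecast of 38.0 kcal/mol for the barrier in electronic energy above the minimum at the reactant end of the path at ωB97M-V/def2-TZVP//B3LYP-D3(BJ)/def2-SVP in the gas phase came out 5.1 kcal/mol too low. Between the two ends of the path lies a reaction energy of 2.6 kcal/mol in electronic energy between the minima at the two ends of the path at ωB97M-V/def2-TZVP//B3LYP-D3(BJ)/def2-SVP in the gas phase.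

What remains is where on the path the saddle point sits, and that calls for bond orders; the bond orders are of Wiberg's kind, in the IAO basis and the charges are IAO charges, at B3LYP-D3(BJ)/def2-SVP. By this count C8-C7 has covered 78% of the way to its product bond order at the transition state, and C4-C5 has covered 45% of the way to its product bond order. Over the pair, on average the two breaking bonds stand at 61% of their change in bond order. As for the position of the saddle point, the blind forecast that the transition state would be central does not hold: this is a late transition state.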